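Which groups sit at the reacting atoms of `COC(C[C@@:8]1([F:6])[N:4]=[N:7]1)OC>>COC(C[C:8][F:6])OC.[N:4]#[N:7]`? C8 carries F6 and a methylene group. That methylene group links C8 to a carbon bearing two methoxy groups and one hydrogen.

The step drawn here, read from left to right, is a loss of dinitrogen from a diazirine to a carbene.

What does the ring look like? C8, N4 and N7 make up a three-membered ring, with a double bond between N4 and N7 and single bonds from C8 to each nitrogen. The two nitrogens bear nothing beyond these ring bonds.

Which bonds change? Two bonds break, C8-N4 and C8-N7, and both belong to the ring. N4-N7 rises to a triple bond.

What is new in the products? N4 and N7 now form a free dinitrogen molecule, bonded to nothing else. C8 is left with two bonds, one to F6 and one to the methylene group, and it is the carbene centre.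

Geometries from B3LYP-D3(BJ)/def2-SVP; on them electronic energies in the gas phase, barriers from the reactant at its lowest located minimum. From B3LYP-D3(BJ)/def2-SVP to B3LYP-D3(BJ)/def2-TZVP this step's barrier goes from 36.9 kcal/mol to 32.9 kcal/mol: by -4.0 kcal/mol. For that change the class's median is -4.3 kcal/mol over 57 steps computed alike; eight of ten lie between -5.3 kcal/mol and -3.3 kcal/mol; this step lies inside that span. An estimate for a next step of the class computed alike: its barrier at B3LYP-D3(BJ)/def2-SVP and the class's median on top, 1.0 kcal/mol either way, for the barrier at B3LYP-D3(BJ)/def2-TZVP; eight of ten or more of the counted steps bear that out. If nothing is added, this step's barrier at B3LYP-D3(BJ)/def2-SVP is 4.0 kcal/mol off the one at B3LYP-D3(BJ)/def2-TZVP; once the median is added the distance is 0.3 kcal/mol (the sum: 32.6 kcal/mol): within the allowance. The 57 steps counted do not include this step.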